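The propyl member: `CCC[C@H:6]1[CH2:3][C:5](=O)[O:2]1>>CCC[CH:6]=[O:2].O=[C:5]=[CH2:3]`. The 3-furyl member: `O=[C:5]1[CH2:3][C@H:6](c2ccoc2)[O:2]1>>O=[C:5]=[CH2:3].c1cc([CH:6]=[O:2])co1`.

Taken from left to right as drawn, each of the two reactions is a [2+2] cycloreversion of a beta-lactone to a ketene and a carbonyl compound.

Same in both: the left-hand side is one molecule, a beta-lactone, whose four-membered ring holds three carbons and one oxygen. The right-hand side is two molecules, ketene and an aldehyde. The ring atoms carry the same labels in the two members. C5 is the lactone's carbonyl carbon, bonded to O2 and C3. C3 is a methylene carbon between C5 and C6. C6 carries one hydrogen and is bonded to O2. Two bonds break: C3-C6 and O2-C5. That opens the ring and leaves two separate molecules. C3-C5 rises to a double bond, and these two atoms, with the oxygen on C5, make up the ketene. C6-O2 rises to a double bond, the carbonyl group of the aldehyde. The one change between the members is the group on C6: a propyl group in the propyl member, a 3-furyl group in the 3-furyl member. On the left-hand side this group is bonded directly to C6, a ring atom whose bonds change. On the right-hand side it is bonded to that same atom, now the aldehyde's carbonyl carbon.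

The same structures, those optimised at B3LYP-D3(BJ)/def2-SVP, are used at both levels; a reaction energy is, for both members, the difference between the separate, relaxed molecules of the two sides, left-hand side subtracted from right-hand side; which member has the lower, that is the more negative, reaction energy is said only for differences above 1.0 kcal/mol; the four reaction energies are electronic energies, computed for the gas phase.

At B3LYP-D3(BJ)/def2-SVP, 30.9 kcal/mol is computed as the reaction energy of the propyl member, 26.5 kcal/mol as that of the 3-furyl member: the 3-furyl member is lower in reaction energy by 4.4 kcal/mol.

The propyl member has a reaction energy of 31.5 kcal/mol at ωB97M-V/def2-TZVP, the 3-furyl member one of 28.0 kcal/mol; the two differ by 3.5 kcal/mol, with the 3-furyl member the lower.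

Run the 3-furyl member's reaction forwards and the propyl member's backwards, on paper: the energy of that exchange is the 3-furyl member's reaction energy less the propyl member's.

On going from B3LYP-D3(BJ)/def2-SVP to ωB97M-V/def2-TZVP the reaction energy of the propyl member shifts by +0.6 kcal/mol, the one of the 3-furyl member by +1.5 kcal/mol; the difference between the two changes by 0.9 kcal/mol, from -4.4 kcal/mol to -3.5 kcal/mol.

The count for this class covers 170 pairs built from 138 reactions: signs aside, the median is 1.0 kcal/mol for a reaction energy's shift and 0.8 kcal/mol for a difference's change, and 1.4 kcal/mol bounds the change in eight pairs out of ten; a lower member is named at B3LYP-D3(BJ)/def2-SVP in 136 pairs; at ωB97M-V/def2-TZVP that member stays lower in 126, gives way in none, and the call is too close in 10; the pairs counted for the class include this pair.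

If a further pair from the class is to be judged, take the difference as it stands at B3LYP-D3(BJ)/def2-SVP and use that value at ωB97M-V/def2-TZVP: eight pairs out of ten stay within 1.4 kcal/mol; in 126 of the 136 ranked pairs the lower member stays the same; for a single reaction energy the median shift is 1.0 kcal/mol: above a difference's 0.8 kcal/mol, yet under twice that; agreement between the two settings is counted; the accuracy of either level is a separate matter.

This pair's own difference changes by 0.9 kcal/mol between the two settings, within the rule's 1.4 kcal/mol; the ranking is the same both times: the 3-furyl member lies lower at B3LYP-D3(BJ)/def2-SVP and at ωB97M-V/def2-TZVP.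

How often such an estimate holds was counted on some computed cases of the class; for further cases it may hold less often.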